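`CC[C:2](=[C:5]=[O:8])[C:10](C)=[O:1].C[CH:4]=[O:3]>>CC[C:2]1=[C:10](C)[O:1][C@@H:4](C)[O:3][C:5]1=[O:8]`

`C[C:10](=[O:1])[C:2](C1OCCO1)=[C:5]=[O:8].C[CH:4]=[O:3]>>C[C:10]1=[C:2](C2OCCO2)[C:5](=[O:8])[O:3][C@@H:4](C)[O:1]1`

Taken from left to right as drawn, each of the two reactions is a [4+2] cycloaddition of an alpha-oxoketene with a carbonyl compound to a 1,3-dioxin-4-one.

The single change between the two structures is the group on C2: an ethyl group in the ethyl member, a 1,3-dioxolan-2-yl group in the 1,3-dioxolan-2-yl member. The left-hand side of each reaction holds two separate molecules. One is the alpha-oxoketene, in which C2 is doubly bonded to the ketene carbon C5 and also carries the acetyl carbon C10 with its carbonyl oxygen O1. The other is acetaldehyde, with the carbonyl carbon C4 and the carbonyl oxygen O3. The right-hand side holds one molecule with a six-membered ring, which runs through C2, C10, O1, C4, O3 and C5. The bond changes are the same in both members. The right-hand side has two new bonds, O1-C4 and C5-O3. C10-C2 rises to a double bond. O1-C10, C2-C5 and C4-O3 each drop to a single bond, so the double bonds between these three pairs of atoms are gone. The group that differs sits directly on C2 on both sides, and C2 is itself an atom whose bonds change.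

For both members the reaction energy is taken between the separate, relaxed molecules of the two sides, right-hand side less left-hand side; reactants and products keep the structures optimised at B3LYP-D3(BJ)/def2-SVP, where their harmonic frequencies are computed as well; what is compared throughout is the reaction energy at B3LYP-D3(BJ)/def2-SVP in the gas phase; two reaction energies within 1.0 kcal/mol of each other are too close to call; otherwise the more negative one is named as the lower; each free energy is that of ideal gases at 1 atm and 298.15 K; two molecules end as one in both reactions: translation and rotation are given up for vibration, a loss of entropy that the free energy counts and the electronic energy does not.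

For the reaction energy in electronic energy the calculation returns -34.2 kcal/mol for the ethyl member and -34.6 kcal/mol for the 1,3-dioxolan-2-yl member; with a difference of 0.4 kcal/mol no lower member is named.

In free energy, -14.3 kcal/mol is computed as the reaction energy of the ethyl member, -15.7 kcal/mol as that of the 1,3-dioxolan-2-yl member: the 1,3-dioxolan-2-yl member is lower in reaction energy by 1.4 kcal/mol.

Run the 1,3-dioxolan-2-yl member's reaction forwards and the ethyl member's backwards, on paper: the energy of that exchange is the 1,3-dioxolan-2-yl member's reaction energy less the ethyl member's.

The ethyl member's reaction energy shifts by +19.9 kcal/mol between electronic energy and free energy; the 1,3-dioxolan-2-yl member's shifts by +18.9 kcal/mol; with its sign, the difference is -0.4 kcal/mol before and -1.4 kcal/mol after the change, 1.0 kcal/mol apart.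

For 824 counted pairs from 468 reactions of the class, this change of the kind of energy shifts a reaction energy by 19.7 kcal/mol and the difference within a pair by 0.4 kcal/mol, median sizes; in eight pairs out of ten the difference changes by at most 0.8 kcal/mol; for the 551 pairs that can be ranked in electronic energy, the ranking in free energy is the same in 498, reversed in 3 and too close to call in 50; this pair is one of the pairs counted for the class.

If a pair is a new one of this class, the difference in electronic energy is kept as the estimate in free energy, with 0.8 kcal/mol either way covering eight cases out of ten; in 498 of the 551 ranked pairs the lower member stays the same; one reaction energy alone shifts by 19.7 kcal/mol in the median, at least double the 0.4 kcal/mol of a difference; whether the harmonic treatment is right in itself, these counts do not say.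

For this pair the rule is off by 1.0 kcal/mol, a miss outside the 0.8 kcal/mol that covers eight pairs in ten; in electronic energy no lower member can be named, while in free energy the 1,3-dioxolan-2-yl member lies lower.

How often such an estimate holds was counted on some computed cases of the class; for further cases it may hold less often.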